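The ring of atoms in which the bonds change has five members, and the reaction as drawn names them: `CC[C:5]#[N+:3][N-:8]C.CCO[C:2]#[CH:9]>>CCO[c:2]1[n:8](C)[n:3][c:5](CC)[cH:9]1`. C5, N3 and N8 belong to one molecule, C2 and C9 to the other. The new bonds are C5-C9 and N8-C2, and the five-membered ring of the product keeps the ethyl group on C5, the methyl group on N8 and the ethoxy group on C2. The step drawn here, read from left to right, is a 1,3-dipolar cycloaddition of a nitrile imine to an alkyne.

How high is the barrier of this saddle point? Is there one answer, or does the answer depend on what is being counted? Before any figure can be trusted, its terms have to be known. Unless something else is named, barriers are counted from the separated molecules and given in electronic energy, in the gas phase, at ωB97M-V/def2-TZVP//B3LYP-D3(BJ)/def2-SVP. On those terms the calculation gives a barrier of 7.1 kcal/mol above the separated molecules, in electronic energy at ωB97M-V/def2-TZVP//B3LYP-D3(BJ)/def2-SVP in the gas phase.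

What happens once the nuclei are allowed their vibrations? The first correction brings a barrier of 7.7 kcal/mol above the separated molecules, in electronic energy with zero-point energy at ωB97M-V/def2-TZVP//B3LYP-D3(BJ)/def2-SVP in the gas phase. Does thermal enthalpy alter the picture? The next figure is a barrier of 7.4 kcal/mol above the separated molecules, in enthalpy at ωB97M-V/def2-TZVP//B3LYP-D3(BJ)/def2-SVP in the gas phase. Free energy is the next thing to check, and its harmonic form brings a barrier of 19.9 kcal/mol above the separated molecules, in free energy (harmonic, 1 atm) at ωB97M-V/def2-TZVP//B3LYP-D3(BJ)/def2-SVP in the gas phase. At the level of the geometries, the same question has this answer: going from electronic energy to free energy (harmonic, 1 atm) at B3LYP-D3(BJ)/def2-SVP in the gas phase raises the barrier, counted from the separated molecules, by 12.8 kcal/mol. And what of the low modes? Their treatment brings a barrier of 20.7 kcal/mol above the separated molecules, in free energy (low modes after Grimme, 1 atm) at ωB97M-V/def2-TZVP//B3LYP-D3(BJ)/def2-SVP in the gas phase.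

One reference remains to be examined. The standard state of a free energy for dissolved species is the reference concentration at which each species is taken to be present. Changing that reference gives a barrier of 18.0 kcal/mol above the separated molecules, in free energy (harmonic, 1 M) at ωB97M-V/def2-TZVP//B3LYP-D3(BJ)/def2-SVP in the gas phase and a barrier of 18.8 kcal/mol above the separated molecules, in free energy (low modes after Grimme, 1 M) at ωB97M-V/def2-TZVP//B3LYP-D3(BJ)/def2-SVP in the gas phase.

Does the electronic barrier itself depend on the method? To find out, the structures stay fixed and only the energy evaluation changes. Keeping the structures of the saddle point and of the minima on both sides as B3LYP-D3(BJ)/def2-SVP gave them, the barrier in electronic energy above the separated molecules in the gas phase is 4.4 kcal/mol at B3LYP-D3(BJ)/def2-SVP, 9.1 kcal/mol at B3LYP/6-31G(d), 5.8 kcal/mol at M06-2X/6-31G(d), 3.9 kcal/mol at PBE0-D3(BJ)/def2-SVP and 7.1 kcal/mol at ωB97M-V/def2-TZVP. What does each change amount to, one method at a time? For the first, from B3LYP-D3(BJ)/def2-SVP to B3LYP/6-31G(d)//B3LYP-D3(BJ)/def2-SVP the barrier, counted from the separated molecules, rises by 4.7 kcal/mol; both barriers are in electronic energy in the gas phase. For the second, from B3LYP-D3(BJ)/def2-SVP to M06-2X/6-31G(d)//B3LYP-D3(BJ)/def2-SVP the barrier, counted from the separated molecules, rises by 1.4 kcal/mol; both barriers are in electronic energy in the gas phase. For the third, from B3LYP-D3(BJ)/def2-SVP to PBE0-D3(BJ)/def2-SVP//B3LYP-D3(BJ)/def2-SVP the barrier, counted from the separated molecules, moves by 0.5 kcal/mol: the two values count as about the same; both barriers are in electronic energy in the gas phase.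

Where does the step lead? The path shows a -112.8 kcal/mol reaction energy between the minima at the two ends of the path, in electronic energy at B3LYP-D3(BJ)/def2-SVP in the gas phase. It also shows a -116.8 kcal/mol reaction energy between the minima at the two ends of the path, in electronic energy at ωB97M-V/def2-TZVP//B3LYP-D3(BJ)/def2-SVP in the gas phase.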